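How high is the barrier for each of these molecules? I want an estimate from the drawings first. Coordinates and energies were taken from a neural network potential named OrbMol v2. I begin with the rings and what they carry.

First comes `C(/C=C/[c:3]1cn(-c2ccc(cc2)F)[n:7][c:4]1-[c:6]1[c:5](nc(C)[s:1]1)[CH3:2])(c1c(ccc(c1)Br)O)=O`, molecule A. A thiazole ring joins a pyrazole ring at C6-C4. Next to the axis of molecule A, C5 bears a methyl group, S1 is bare, C3 bears an alkene or imine carbon and N7 is bare. The chain on C3 runs through an alkene to a ketone, then on to a phenol ring with a bromine. The pyrazole ring also carries a fluorophenyl group on its other nitrogen.

Next comes `[cH:8]1cc(c[c:11]([c:14]1-[c:9]1[c:10](nc(C)c(C(=O)N)[n:12]1)[CH3:15])Cl)-c1ccc(CC(O)=O)cc1`, molecule B. A pyrazine ring joins a benzene ring at C9-C14. Of the four atoms beside the axis of molecule B, N12 is bare, C10 bears a methyl group, C8 bears a hydrogen and C11 bears a chlorine. Across from the axis, that benzene ring carries a phenyl ring with an acetic acid arm. The pyrazine ring also carries a carboxamide group.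

Then comes `c1c(c[cH:16][c:21]([c:20]1Cl)-[c:17]1[c:19]([S:18]C#N)n2nc(Cc3ccc(Cl)cc3)sc2[n:23]1)Cl`, molecule C. An imidazole ring, fused to a thiadiazole ring, joins a chlorinated benzene ring at C17-C21. Next to the axis of molecule C, C19 bears a sulfur substituent, N23 is bare, C20 bears a chlorine and C16 bears a hydrogen. S18 carries a cyano group, and the thiadiazole ring carries a chlorobenzyl group.

The step, each time, is the passage of two linked aromatic rings through one plane. I follow each pair of rings through that passage and note who meets whom. At the transition state C5 of molecule A faces N7 and S1 faces C3. Going through the plane brings C10 of molecule B past C8 and N12 past C11. Going through the plane brings C19 of molecule C past C16 and N23 past C20. Now I look at the contacts on those edges. On the edge where C5 of molecule A faces N7, the closest contact at the transition state is H2···N7 at 2.62 Å. Where C10 of molecule B passes C8, H15···H8 closes to 1.94 Å at the saddle point. At the transition state, where C19 of molecule C meets C16, S18···H16 is down to 2.47 Å.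

These molecules differ in more than the groups next to the axis. I keep that in view as I set the molecules side by side. How do the barriers rank? The potential was trained to match ωB97M-V in def2-TZVPD. I check the angles about each axis before I touch the energies. The twist about C6-C4 of molecule A reads 7° in the transition structure, against about 45° in the first minimum and about 50° in the second minimum. In the first minimum the twist of one ring against the other of molecule B is about 75°, at the saddle point 1°, in the second minimum about 75°. At the transition state the angle between the two ring planes of molecule C comes to 0°; it is about 60° in the first minimum and about 65° in the second minimum. Now I turn to the energies.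

Barriers start from the first minimum, as gas-phase electronic energy. I read a climb of 1.4 kcal/mol to the saddle point for molecule A and a saddle point 6.6 kcal/mol above the start for molecule C. I then read a barrier of 12.1 kcal/mol for molecule B. Each barrier comes from one starting conformer only. I check the far side of each passage too. The end of molecule A lies at 0.1 kcal/mol against the start, which counts as level. The end minus the start of molecule B comes to 0.1 kcal/mol, and the two count as level. The end of molecule C lies at 0.8 kcal/mol against the start, which counts as level. One way over the top was located for each molecule, and others may exist. I put the barriers in a line. From the lowest barrier to the highest the order is molecule A, molecule C, molecule B.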